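What does this selenoxide do, bond by bond, and how should I read its barrier?

Let us take it from the structures. Look at the step as drawn, `C[Se@:1](=[O:9])[CH2:7][CH2:3]C(=O)C(F)(F)F>>C[Se:1][OH:9].O=C(C(F)(F)F)[CH:3]=[CH2:7]`, and start with the groups on the reacting atoms.

The step drawn here, read from left to right, is a selenoxide syn elimination.

In the reactant, Se1 carries three groups: a methyl group, the oxygen O9 through a double bond, and the methylene carbon C7. The selenium is also drawn with a defined configuration. C7 is joined to C3, which is a methylene carbon as well, and C3 bears the hydrogen H3 and one further hydrogen. Next to C3 stands a ketone carbonyl carbon, and that carbon carries the trifluoromethyl group. The ketone and the trifluoromethyl group stay outside the list of changing bonds. Read along the molecule, the atoms that take part run O9, Se1, C7, C3, H3, so the oxygen and the hydrogen belong to one chain.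

Now the changes. One bond forms, H3-O9, and two bonds break, H3-C3 and C7-Se1. C3-C7 rises to a double bond, and Se1-O9 drops to a single bond. At the saddle point the reacting atoms form a ring of five atoms: Se1, O9, H3, C3 and C7. One molecule gives two. In `C[Se]O`, selenium now bears the methyl group and an oxygen that holds H3. In `[CH2:7]=[CH:3]C(=O)C(F)(F)F`, the new carbon-carbon double bond sits beside the ketone, with C7 as its methylene end.

Both barriers count from the reactant at its lowest located minimum, at B3LYP-D3(BJ)/def2-SVP in the gas phase, with geometries and harmonic frequencies of that level; in this class one molecule passes through the saddle point.

The energy that vibrations keep at absolute zero, the zero-point energy, differs between starting point and saddle point: that difference is added.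

The barrier goes from 14.5 kcal/mol in electronic energy to 11.0 kcal/mol with zero-point energy: by -3.5 kcal/mol.

Over 69 counted reactions of the class: a median of -3.6 kcal/mol, -3.9 kcal/mol to -3.3 kcal/mol for four in five.

A margin of 0.3 kcal/mol around the electronic barrier less 3.6 kcal/mol took in at least four in five of these reactions: keep it for a further reaction.

Here: 10.9 kcal/mol with the median correction, 11.0 kcal/mol by the calculation: 0.1 kcal/mol apart, inside the margin.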